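`C1C[C:1]([CH3:7])=[C:3]([C:9](C2CC2)=[O:6])C1>>C1C[C:1](=[CH2:7])/[C:3](=[C:9](/C2CC2)[OH:6])C1`

`c1ccc([C:9]([C:3]2=[C:1]([CH3:7])CCC2)=[O:6])cc1>>c1ccc(/[C:9](=[C:3]2\CCC[C:1]2=[CH2:7])[OH:6])cc1`

As drawn, from left to right, either reaction is a [1,5] sigmatropic shift of hydrogen from a methyl group, cis to the carbonyl group, to the oxygen of an enone or enal, giving a dienol.

The cyclopropyl member carries a cyclopropyl group on the carbonyl carbon C9, the phenyl member a phenyl group on that same carbon, and that is the single change between the two. The rest of the starting material is the same in both. Each molecule is a ketone built on a cyclopentene ring: C1 and C3 are the two ring carbons of the double bond, C1 bears the methyl carbon C7, and C3 bears C9, whose oxygen is O6. In both members the methyl hydrogen H7 passes across to the oxygen: H7-C7 breaks and H7-O6 forms. In the same step C7-C1 rises to a double bond, C1-C3 drops to a single bond, C3-C9 rises to a double bond and C9-O6 drops to a single bond. The changed group sits on C9, an atom with no bond that forms or breaks; C9 stands next to O6, the atom that takes up H7. Each product keeps the five-membered ring, with C7 as a methylene end on C1, and with C3 double-bonded to C9, which holds the hydroxyl group and the cyclopropyl or phenyl group.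

The numbers compared are barriers at B3LYP-D3(BJ)/def2-SVP in the gas phase; two barriers that lie 1.0 kcal/mol or less apart count as too close to call; a barrier means, for both members, the height above the reactant at its lowest located minimum; each structure is optimised at B3LYP-D3(BJ)/def2-SVP, and the harmonic frequencies are computed on it at the same level; for the free energies every molecule counts as an ideal gas at 1 atm and 298.15 K.

In electronic energy the barrier is 29.6 kcal/mol for the cyclopropyl member and 28.2 kcal/mol for the phenyl member; the phenyl member's is the lower by 1.4 kcal/mol.

In free energy the calculation gives 28.2 kcal/mol for the cyclopropyl member and 26.4 kcal/mol for the phenyl member: the two lie 1.8 kcal/mol apart, and the phenyl member has the lower barrier.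

With the change of the kind of energy the cyclopropyl member's barrier moves by -1.4 kcal/mol and the phenyl member's by -1.8 kcal/mol; with its sign, as the phenyl member's barrier less the cyclopropyl member's, the gap reads -1.4 kcal/mol and then -1.8 kcal/mol: a move of 0.4 kcal/mol.

For the 199 pairs counted in this class, which 138 reactions make up, by size, the median move is 1.6 kcal/mol for a barrier and 0.2 kcal/mol for a gap, and eight gaps of ten move by 0.4 kcal/mol or less; 77 of the pairs have a gap that is called in electronic energy: in free energy the order is kept in 66 of these, turned round in none and too close to call in 11; the class's count takes in this pair too.

Should a further pair of this class come up, what the gap is in electronic energy serves as the estimate in free energy, and eight of ten stay within 0.4 kcal/mol of that; a barrier by itself moves by 1.6 kcal/mol in the median, at least twice as far as a gap (0.2 kcal/mol); these numbers leave aside how near the harmonic treatment comes to the truth.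

The gap of this pair moves by 0.4 kcal/mol, which lies within the 0.4 kcal/mol that covers eight cases of ten; the phenyl member has the lower barrier in electronic energy and in free energy alike: the order holds.

How often such an estimate holds was counted on some computed cases of the class; for further cases it may hold less often.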